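Look at what is drawn: `O=c1o[cH:8][cH:5][cH:4][cH:2]1.O=[N+]([O-])/[CH:3]=[CH:7]/C(F)(F)F>>O=C1O[C@@H:8]2[CH:5]=[CH:4][C@H:2]1[C@@H:3]([N+](=O)[O-])[C@@H:7]2C(F)(F)F`. In the ring, C2 sits next to the carbonyl carbon and C8 sits on the ring oxygen. On the alkene, C3 carries the nitro group and C7 carries the trifluoromethyl group. Which bonds must change? C2-C3 forms and C8-C7 forms, while C3-C7, C2-C4 and C5-C8 each drop to a single bond and C4-C5 rises to a double bond.

As drawn, from left to right, this step is a Diels-Alder reaction of a 2-pyrone with an alkene.

What would you expect from these structures alone? The forecaster reasoned that the ring would lose its cyclic conjugation on the way up, and it expected this to raise the barrier. It thought the nitro and trifluoromethyl groups would make the alkene a very good acceptor. The forecaster judged both partners to be poor in electrons, and it expected only a moderate orbital match. The forecaster reasoned that turning two pi bonds into two sigma bonds should release energy. It expected the lost conjugation and the two neighbouring groups in the bicyclic product to reduce that gain.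

Now you need a convention. What follows is electronic energy at ωB97M-V/def2-TZVP on geometries from B3LYP-D3(BJ)/def2-SVP in the gas phase, with each barrier counted from the separated molecules, wherever nothing else is named.

So how high is the saddle point? The calculation gives a barrier of 16.2 kcal/mol at ωB97M-V/def2-TZVP//B3LYP-D3(BJ)/def2-SVP in the gas phase, in electronic energy, above the separated molecules. The blind forecast of 23.0 kcal/mol for the barrier in electronic energy above the separated molecules at ωB97M-V/def2-TZVP//B3LYP-D3(BJ)/def2-SVP in the gas phase came out 6.8 kcal/mol too high.

Is that the only number you can quote? Take the kinds of energy in turn. With zero-point energy you arrive at a barrier of 17.6 kcal/mol at ωB97M-V/def2-TZVP//B3LYP-D3(BJ)/def2-SVP in the gas phase, in electronic energy with zero-point energy, above the separated molecules.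

The enthalpy of activation is the heat content of the saddle point minus that of the starting molecules, at constant pressure. For this step you read a barrier of 16.9 kcal/mol at ωB97M-V/def2-TZVP//B3LYP-D3(BJ)/def2-SVP in the gas phase, in enthalpy, above the separated molecules.

Next comes free energy, with a barrier of 32.1 kcal/mol at ωB97M-V/def2-TZVP//B3LYP-D3(BJ)/def2-SVP in the gas phase, in free energy (harmonic, 1 atm), above the separated molecules. Treating the low modes after Grimme gives a barrier of 32.4 kcal/mol at ωB97M-V/def2-TZVP//B3LYP-D3(BJ)/def2-SVP in the gas phase, in free energy (low modes after Grimme, 1 atm), above the separated molecules. Now switch the standard state, and that treatment gives a barrier of 30.5 kcal/mol at ωB97M-V/def2-TZVP//B3LYP-D3(BJ)/def2-SVP in the gas phase, in free energy (low modes after Grimme, 1 M), above the separated molecules. The harmonic treatment then gives a barrier of 30.2 kcal/mol at ωB97M-V/def2-TZVP//B3LYP-D3(BJ)/def2-SVP in the gas phase, in free energy (harmonic, 1 M), above the separated molecules.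

Where does the count start? A second starting point gives a barrier of 23.0 kcal/mol at ωB97M-V/def2-TZVP//B3LYP-D3(BJ)/def2-SVP in the gas phase, in electronic energy, above the complex of the two partners. The same zero gives a barrier of 25.5 kcal/mol at ωB97M-V/def2-TZVP//B3LYP-D3(BJ)/def2-SVP in the gas phase, in free energy (low modes after Grimme, 1 atm), above the complex of the two partners.

And where does the step lead? The path ends with a -27.5 kcal/mol reaction energy at ωB97M-V/def2-TZVP//B3LYP-D3(BJ)/def2-SVP in the gas phase, in electronic energy, between the minima at the two ends of the path. The smaller basis gives a -21.2 kcal/mol reaction energy at B3LYP-D3(BJ)/def2-SVP in the gas phase, in electronic energy, between the minima at the two ends of the path. The two sides show a -34.2 kcal/mol reaction energy at ωB97M-V/def2-TZVP//B3LYP-D3(BJ)/def2-SVP in the gas phase, in electronic energy, between the separate, relaxed molecules of the two sides. The blind forecast of -14.0 kcal/mol for the reaction energy in electronic energy between the separate, relaxed molecules of the two sides at ωB97M-V/def2-TZVP//B3LYP-D3(BJ)/def2-SVP in the gas phase came out 20.2 kcal/mol too high.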